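For the step `O=[S:4]1(=O)[CH2:6][CH:8]=[CH:5][C:3](C2CC2)=[CH:2][CH2:7]1>>O=[S:4]=O.C1CC1/[C:3](=[CH:5]/[CH:8]=[CH2:6])[CH:2]=[CH2:7]`, how high is the barrier, how long are the two carbon-sulfur bonds at the transition state, and how far along the path does that state lie? The forecaster saw the structures and the bonds that change, and it saw no number from the calculation. As drawn, from left to right, this step is a cheletropic loss of sulfur dioxide from a 2,7-dihydrothiepine 1,1-dioxide to a hexa-1,3,5-triene whose middle double bond is cis along the chain.

The drawn ring has seven atoms: S4, C6, C8, C5, C3, C2 and C7. S4 carries two oxygen atoms, and a cyclopropyl group stands on C3. Two bonds break, C6-S4 and C7-S4. As drawn, C6-C8, C5-C3 and C2-C7 rise to double bonds, while C8-C5 and C3-C2 drop to single bonds.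

The forecaster reasoned that sulfur dioxide would leave with the electron pair of the bond it keeps, so the carbon ends would develop some positive or radical-like character. It expected that character at C7 to pass through C2 to C3. The cyclopropyl ring on C3 should stabilize it there. The same character at C6 would reach only the unsubstituted C5 and C2. The forecaster expected C7-S4 to be stretched further than C6-S4 at the transition state. The forecaster reasoned that the transition state would be central, since both carbon-sulfur bonds would have to lengthen substantially. The forecaster reasoned that this ring should lose sulfur dioxide more easily than a smaller ring of this kind, because the ring would be more flexible and the product would gain more conjugation.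

The computed path comes next, beginning with the two carbon-sulfur bonds. The path starts from C6-S4 measuring 1.85 Å at the reactant end of the path and C7-S4 measuring 1.85 Å. The saddle point, a structure with a single imaginary frequency of 249i cm-1, shows C6-S4 measuring 2.21 Å at the transition state. The forecast of 2.30 Å for C6-S4 was 0.09 Å too long, which counts as a hit. The other breaking bond is C7-S4 measuring 2.53 Å. The forecast of 2.50 Å for C7-S4 was 0.03 Å too short, which counts as a hit.

How far have the bonds come at this point? By bond order is meant the Wiberg bond order in the IAO basis, by charge the IAO charge, at B3LYP-D3(BJ)/def2-SVP. The saddle point has C6-S4 with a bond order of 0.36 at the transition state and C7-S4 with a bond order of 0.19. C6-S4 has made 53% of its change in bond order, and C7-S4 has made 73% of its change in bond order. On average the two breaking bonds stand at 63% of their change in bond order. The blind forecast that the transition state would be central does not hold: the saddle point is late. C7-S4 is further along than C6-S4 at the transition state. The path runs in two stages through a single transition state, with no minimum between them.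

What of the carbon chain? The bonds that end up double stand as C6-C8 with a bond order of 1.42 at the transition state, C5-C3 with a bond order of 1.44 and C2-C7 with a bond order of 1.60. The two that end up single stand as C8-C5 with a bond order of 1.39 and C3-C2 with a bond order of 1.26. At sulfur, the calculation sets S4 with a charge of 1.90 e at the reactant end of the path beside S4 with a charge of 1.47 e at the transition state.

How high does the path climb? The level is ωB97M-V/def2-TZVP//B3LYP-D3(BJ)/def2-SVP in the gas phase and the energies are given in electronic energy, unless something else is named; a barrier is counted from the reactant at its lowest located minimum. The whole step comes with a reaction energy of 20.8 kcal/mol in electronic energy between the separate, relaxed molecules of the two sides at ωB97M-V/def2-TZVP//B3LYP-D3(BJ)/def2-SVP in the gas phase. For the climb to the saddle point, the calculation gives a barrier of 37.7 kcal/mol in electronic energy above the reactant at its lowest located minimum at ωB97M-V/def2-TZVP//B3LYP-D3(BJ)/def2-SVP in the gas phase. The blind forecast of 27.0 kcal/mol for the barrier in electronic energy above the reactant at its lowest located minimum at ωB97M-V/def2-TZVP//B3LYP-D3(BJ)/def2-SVP in the gas phase was 10.7 kcal/mol too low.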